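`C/[N:7]=[N:4]/[C-:6]=[NH2+].[CH4:5]>>C[N:7](/[N:4]=[CH:6]/N)[CH3:5]`

As drawn, one partner is a chain of a methyl group, a nitrogen-nitrogen double bond, a carbon with a formal negative charge and an iminium end; the other partner is methane. C6-H5 forms, C5-N7 forms, and C5-H5 breaks, which leaves a dimethylamino nitrogen and a new carbon-hydrogen bond in the single product.

In the calculation, at the reactant end of the path the two partners lie side by side in one complex.

Reactant end of the path, transition state, product end: in that order, the named atoms' IAO charges, at B3LYP-D3(BJ)/def2-SVP, in e: C6 -0.02, 0.08, 0.06; H5 0.14, 0.13, 0.10; C5 -0.54, -0.51, -0.29; N7 -0.23, -0.17, -0.10; N4 0.04, -0.13, -0.26.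

N4 is the nitrogen in the middle of the chain, bonded to N7 on one side and to C6 on the other. By the computed charges, on the way to the transition state N4 has become more negative by 0.17 e: the largest such shift among the named atoms. N4 itself is no end of C6-H5, and it sits next to that bond through C6.

Methane brings C5 and H5, and the chain holds the other named atoms. Between these two molecules, neither partner's net charge reaches 0.05 e at the transition state.

Once more in the order reactant end of the path, transition state, product end, the bonds that change have these Wiberg orders (IAO basis, at B3LYP-D3(BJ)/def2-SVP): C6-H5 0.00, 0.60, 0.92; C5-N7 0.00, 0.39, 1.02; C5-H5 0.97, 0.35, 0.00; N7-N4 1.59, 1.42, 1.08. Besides these, as drawn, N4-C6 goes from single to double, and the bond from C6 to the iminium nitrogen goes from double to single.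

C6 is the carbon drawn with the negative charge, and H5 comes to it from the methane carbon. N7 is the nitrogen that already carries a methyl group, and C5 becomes its second one. In the computed orders, of the bonds that form or break, C6-H5, which forms, has come furthest at the transition state, 65% of its change in bond order, and C5-N7, which forms, least, 38%.

Over the bonds that form or break (C6-H5, C5-N7 and C5-H5), and not over those that only change their order, the synchronicity at the transition state comes to 0.84; at 1 all of them would have gone through the same share of their change in bond order.

C5-H5 makes up 65% of the stretching of the three forming and breaking bonds in the transition state's imaginary mode (958i cm-1): the largest share.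

For the passage of H5 to C6 and of the methyl group to N7, the calculation finds a 39.2 kcal/mol barrier in electronic energy above the separated molecules at ωB97M-V/def2-TZVP//B3LYP-D3(BJ)/def2-SVP in the gas phase.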